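In the azide `Fc1cccc([N:4]=[N+:3]=[N-:9])c1` three nitrogens stand in a row: N4 bears an aryl ring with one fluorine on it, N3 is the central nitrogen, and N9 is the terminal nitrogen, which carries no substituent. In the alkyne `C[C:8]#[C:1]C(F)F` a methyl group stands on C8 and a difluoromethyl group stands on C1. The two ends of the triple bond carry different groups, and the two ends of the azide do as well. Two ways of joining these ends exist, and each of them forms two bonds and closes a five-membered ring of three nitrogens and two carbons. In both products N3 stands between N4 and N9, and C1 and C8 are the two ring carbons.

Path 2 is drawn as `Fc1cccc([N:4]=[N+:3]=[N-:9])c1.C[C:8]#[C:1]C(F)F>>C[c:8]1[n:9][n:3][n:4](-c2cccc(F)c2)[c:1]1C(F)F`: N4-C1 forms and N9-C8 forms. In its product `C[c:8]1[n:9][n:3][n:4](-c2cccc(F)c2)[c:1]1C(F)F` the aryl ring on N4 and the difluoromethyl group on C1 stand on neighbouring ring atoms, and the methyl group on C8 stands next to N9. Path 1 is drawn as `Fc1cccc([N:4]=[N+:3]=[N-:9])c1.C[C:8]#[C:1]C(F)F>>C[c:8]1[n:4](-c2cccc(F)c2)[n:3][n:9][c:1]1C(F)F`: N4-C8 forms and N9-C1 forms. In its product `C[c:8]1[c:1](C(F)F)[n:9][n:3][n:4]1-c1cccc(F)c1` the aryl ring on N4 and the methyl group on C8 are neighbours, and the difluoromethyl group on C1 stands next to N9. The two products are isomers, and they differ in which end of the azide has met which end of the alkyne.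

The forecaster mistook N9 for the nucleophilic end, which in an azide is the substituted nitrogen, N4. The forecaster argued that the difluoromethyl group would draw electron density out of the triple bond and that C1 would be the best match for the supposedly nucleophilic N9, though in fact a nucleophile probably prefers the far carbon, C8. It reasoned, probably wrongly, that the methyl group would leave C8 the less electrophilic carbon; C8 is likely the more electrophilic one. The forecaster thought that this matching would pair N9 with C1 and N4 with C8, the pairing of path 1. The forecaster pictured the aryl ring and the difluoromethyl group bumping into each other on adjacent atoms in path 2. In path 1 the aryl ring would sit beside the small methyl group, and the difluoromethyl group would sit on the far side beside N9. The forecaster expected that path 1 would have the lower barrier.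

Unless something else is named, an energy here is an electronic energy at ωB97M-V/def2-TZVP on geometries from B3LYP-D3(BJ)/def2-SVP in the gas phase and a barrier is counted from the complex of the two partners. On the barriers, the blind forecast that path 1 would have the lower barrier does not hold: the barrier in electronic energy above the complex of the two partners at ωB97M-V/def2-TZVP//B3LYP-D3(BJ)/def2-SVP in the gas phase on path 2, 24.7 kcal/mol, and that on path 1, 23.8 kcal/mol, are about the same. In the calculation, the barrier in electronic energy above the complex of the two partners at ωB97M-V/def2-TZVP//B3LYP-D3(BJ)/def2-SVP in the gas phase of path 1 and that of path 2 lie 0.9 kcal/mol apart, which counts as about the same. For this pair, path 1 and path 2 lie too close to name a winner.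

What do the two transition states look like? Bond orders are Wiberg bond orders in the IAO basis and charges are IAO charges, at B3LYP-D3(BJ)/def2-SVP. The transition state is early in both paths. Turning to the two new bonds, at the transition state of path 2, N9-C8 and N4-C1 are about equally far along. For the ring closure as a whole, the two paths are about the same in the mean share of their change in bond order that the two forming bonds have made, the charge on N4, the charge on N9 and the synchronicity, all at the transition state.

The next atoms to look at are the two alkyne carbons. Path 2 shows -0.08 e on C1 at the transition state of path 2 and 0.01 e on C8. Path 1 shows -0.11 e on C1 at the transition state of path 1 and 0.04 e on C8.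

The two isomeric products remain to be compared. On the product side, the reaction energy in electronic energy between the minima at the two ends of the path at ωB97M-V/def2-TZVP//B3LYP-D3(BJ)/def2-SVP in the gas phase on path 2, -63.9 kcal/mol, is higher than that on path 1, -68.9 kcal/mol.

The geometry step of the calculation gives a barrier for each path as well. Path 2 has a 20.8 kcal/mol barrier in electronic energy above the complex of the two partners at B3LYP-D3(BJ)/def2-SVP in the gas phase on path 2. Path 1 has a 20.7 kcal/mol barrier in electronic energy above the complex of the two partners at B3LYP-D3(BJ)/def2-SVP in the gas phase on path 1.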